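Which bonds change in `CC(=O)[N-:2][N+:6](C)=[CH2:5].COC(=O)[CH:9]=[CH2:3]>>COC(=O)[C@@H:9]1[N:2](C(C)=O)[N:6](C)[CH2:5][CH2:3]1`, and how high is the barrier?

Two bonds have to be made, C5-C3 and N2-C9. Two others have to be reduced: C5-N6 drops to a single bond and C3-C9 drops to a single bond. No bond breaks outright.

Take the partners one at a time. In `[CH2:5]=[N+:6](C)[N-:2]C(C)=O` the atoms to watch form a chain of three, N2, N6 and C5. N2 bears the acetyl group and a formal negative charge, N6 bears the methyl group and a formal positive charge, and N6 is doubly bonded to the methylene end C5. In `[CH2:3]=[CH:9]C(=O)OC` the double bond runs from the methylene end C3 to C9, and C9 bears the ester group.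

Now push the electron pairs with a pencil. A lone pair on N2 goes into the new bond N2-C9. The second pair of the double bond C3-C9 goes into the new bond C5-C3. One pair of the double bond C5-N6 settles on N6 as a lone pair. Both formal charges are gone by then: N2 and N6 are neutral in the drawn product.

Walk around `COC(=O)[C@H:9]1[CH2:3][CH2:5][N:6](C)[N:2]1C(C)=O` and you meet C9, N2, N6, C5 and C3 in a five-membered ring. The acetyl group stays on N2, the methyl group stays on N6, and the two carbons C5 and C3 stand next to each other. C9 keeps its ester group, is bonded to N2, and is a stereocentre, drawn in one configuration.

The calculation treats all these changes as one step, through a saddle point of endo shape, with the ester carbonyl group s-cis to the double bond C3-C9. Now for the height of that saddle point.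

Energies are electronic, at B3LYP-D3(BJ)/def2-SVP; the barrier is counted from the complex of the two partners; each number in a solvent rests on single points at the gas-phase geometries and is set against the gas phase; 0.5 kcal/mol or less counts as about the same.

For this step the calculation finds a barrier of 7.7 kcal/mol in the gas phase.

The conductor-like model raises the barrier by 0.4 kcal/mol in acetonitrile and raises it by 0.2 kcal/mol in toluene: both count as about the same as in the gas phase.

SMD leaves the barrier unchanged to the tenth of a kcal/mol in acetonitrile and lowers it by 0.5 kcal/mol in toluene: both count as about the same as in the gas phase.

The two continuum models part most for toluene: SMD gives a barrier 0.7 kcal/mol lower than the conductor-like model.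

Charges are IAO charges.

The labelled atoms are N2, N6 and C5 of the nitrogen partner and C3 and C9 of the ester partner; at them C5-C3 and N2-C9 form, and C5-N6 and C3-C9 each drop to a single bond.

The labelled atoms bear 0.15 e less charge, whatever its sign, at the transition state than at the reactant end of the path.

In every 100 steps computed alike whose labelled atoms bear over 0.10 e less charge, signs aside, at the transition state, acetonitrile in the conductor-like model lowers the barrier in 31, raises it in 33 and leaves it about the same in 36: this step belongs to the 36 with about the same barrier; in SMD acetonitrile leaves this step's barrier about the same.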